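Two bonds have to be made in `CC(=O)[CH:1]=[N+:9]=[N-:6].CO[C:4]#[C:5]C>>CO[C:4]1=[C:5](C)[C@H:1](C(C)=O)[N:9]=[N:6]1`: C1-C5 and N6-C4. The step drawn here, read from left to right, is a 1,3-dipolar cycloaddition of a diazo compound to an alkyne. Before trusting any number, look at what the drawing demands. C4 bears the methoxy group and C5 the methyl group, while C1 bears the carbonyl group. N6 is the terminal nitrogen, and it ends up bonded to the methoxy-bearing carbon. No atom leaves. C1-N9 drops to a single bond, and C5-C4 drops to a double bond. The product is a ring of five atoms.

Three things need knowing before anyone speaks of the barrier. How high does the saddle point stand? Above which starting point? And by which method? Until these are answered, the phrase stays empty.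

The terms come first: unless something else is named, an energy here is an electronic energy at ωB97M-V/def2-TZVP on geometries from B3LYP-D3(BJ)/def2-SVP in the gas phase and a barrier is counted from the separated molecules. For this step the calculation finds a barrier of 21.4 kcal/mol at ωB97M-V/def2-TZVP//B3LYP-D3(BJ)/def2-SVP in the gas phase, in electronic energy, above the separated molecules. That number carries a zero with it, and the zero needs examining. Two partners can also meet and settle into a complex, the minimum at the reactant end of the path. Counted from there, the same saddle point carries a barrier of 26.7 kcal/mol at ωB97M-V/def2-TZVP//B3LYP-D3(BJ)/def2-SVP in the gas phase, in electronic energy, above the complex of the two partners. How far apart do the two zeros lie? Counted from the complex of the two partners the barrier in electronic energy at B3LYP-D3(BJ)/def2-SVP in the gas phase is 7.9 kcal/mol higher than counted from the separated molecules. One caution: in a basis of this size each partner borrows the other's basis functions once the two are close, which lowers the complex and the transition state by a few kcal/mol against the separated molecules (basis-set superposition).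

So much for the starting point; the method still has to be examined. Hold the geometries fixed and change only the way the energy is evaluated: what becomes of the count from the separated molecules? On the geometries optimised at B3LYP-D3(BJ)/def2-SVP, the saddle point's and those of the minima on both sides, the barrier in electronic energy above the separated molecules in the gas phase comes to 16.5 kcal/mol at B3LYP-D3(BJ)/def2-SVP, 23.2 kcal/mol at B3LYP/6-31G(d), 15.3 kcal/mol at B3LYP-D3(BJ)/6-31G(d), 20.4 kcal/mol at ωB97X-D/def2-SVP and 21.4 kcal/mol at ωB97M-V/def2-TZVP. Each of these can be checked against the level of the geometries, and the sceptic's question is which way each one goes and how far. To begin, going from B3LYP-D3(BJ)/def2-SVP to B3LYP/6-31G(d)//B3LYP-D3(BJ)/def2-SVP, in electronic energy in the gas phase, raises the barrier, counted from the separated molecules, by 6.7 kcal/mol. Next, going from B3LYP-D3(BJ)/def2-SVP to B3LYP-D3(BJ)/6-31G(d)//B3LYP-D3(BJ)/def2-SVP, in electronic energy in the gas phase, lowers the barrier, counted from the separated molecules, by 1.2 kcal/mol. The third comparison is this one: going from B3LYP-D3(BJ)/def2-SVP to ωB97X-D/def2-SVP//B3LYP-D3(BJ)/def2-SVP, in electronic energy in the gas phase, raises the barrier, counted from the separated molecules, by 3.9 kcal/mol.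

Where does the path lead once the ring has closed? The step has a -48.5 kcal/mol reaction energy at B3LYP-D3(BJ)/def2-SVP in the gas phase, in electronic energy, between the minima at the two ends of the path. The calculation also returns a -53.7 kcal/mol reaction energy at ωB97M-V/def2-TZVP//B3LYP-D3(BJ)/def2-SVP in the gas phase, in electronic energy, between the minima at the two ends of the path.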